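What does the path look like, bond by bond and in energy, when the isocyanide `[C-:5]#[N+:2][c:3]1cccc(OC)c1` rearranges to the nitrile `COc1ccc[c:3]([C:5]#[N:2])c1`? C3-C5 has to form and C3-N2 has to break. In the reactant, drawn with its labels as `COc1ccc[c:3]([N+:2]#[C-:5])c1`, the ring carbon C3 carries N2, which has a formal positive charge and is triple-bonded to C5, which has a formal negative charge. In the product, `COc1ccc[c:3]([C:5]#[N:2])c1`, C3 carries C5, and C5 is triple-bonded to N2, with neither atom charged. The two atoms stay joined in both structures, so the change is a swap of the atom that holds on to the ring. Both structures contain the same six-membered ring with the same methoxy group, which stands meta to C3. One molecule goes over into one isomer, and the step has no second partner.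

Four things are open. How high is the barrier? Does an intermediate lie on the way, or does one stage lead from reactant to product? Where on the path does the transition state lie? And do C3-C5 and C3-N2 change together or one after the other?

Throughout, energies are given in electronic energy at B3LYP-D3(BJ)/def2-SVP in the gas phase, unless something else is named, and a barrier is counted from the minimum at the reactant end of the path. For the bonds, by bond order is meant the Wiberg bond order in the IAO basis, by charge the IAO charge. What there is to look at along the path is the pair of distances from C3, one to C5 and one to N2. At 24% of the stretch of the path in which the bonds change the electronic energy at B3LYP-D3(BJ)/def2-SVP in the gas phase is 30.3 kcal/mol above the minimum at the reactant end of the path, with C3-C5 at 2.05 Å (bond order 0.17), C3-N2 at 1.48 Å (0.87).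

The next place to look at is the transition state itself. The transition state lies at 63% of the stretch of the path in which the bonds change, and judged by how far the bond changes have come, the transition state is late. The climb to this saddle point comes out as a 42.1 kcal/mol barrier in electronic energy above the minimum at the reactant end of the path at B3LYP-D3(BJ)/def2-SVP in the gas phase. Beside it stands a 37.2 kcal/mol barrier in electronic energy above the minimum at the reactant end of the path at ωB97M-V/def2-TZVP//B3LYP-D3(BJ)/def2-SVP in the gas phase.

Now the two bonds, each taken on its own scale of change. C3-C5 is half changed at 54% of the stretch of the path in which the bonds change, and C3-N2 is half changed at 57% of that stretch.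

Does an intermediate interrupt the way to the nitrile? The path has a single stage.

Toward the product end, the same two distances from C3 are again the thing to watch. At 98% of the stretch of the path in which the bonds change the electronic energy at B3LYP-D3(BJ)/def2-SVP in the gas phase is 22.1 kcal/mol above the minimum at the reactant end of the path, with C3-C5 at 1.49 Å (bond order 0.99), C3-N2 at 2.21 Å (0.05).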